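The methyl member is drawn as `[H]/N=[C:9](/C)[CH2:3][C:4]([NH2:2])=O`, the isopropenyl member as `[H]/N=[C:9](\[CH2:3][C:4]([NH2:2])=O)C(=C)C`. In both, the imine carbon C9 is joined to the methylene carbon C3. C3 is joined to the amide carbon C4, and C4 bears the amide nitrogen N2. The one group that differs sits on C9 itself: a methyl group in one member, an isopropenyl group in the other.

What happens at these atoms? For the methyl member the reaction is `[H]/N=[C:9](/C)[CH2:3][C:4](=O)[NH2:2]>>O=[C:4]=[CH2:3].[H]/N=[C:9](/C)[NH2:2]`. C9-N2 forms, C3-C9 breaks, C4-N2 breaks and C3-C4 rises to a double bond. The atoms N2, C4, C3 and C9 form a ring of four atoms at the transition state. The varied group thus stands on an atom that gains one bond and loses another.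

What should an isopropenyl group on C9 do to the barrier? The forecaster reasoned that C9 would carry developing positive character at the transition state, and that the alkene would spread this charge in an allylic manner. It expected the conjugation between alkene and imine in the reactant to be partly disturbed on the way. The forecaster concluded that the help at C9 would outweigh this loss. It expected the lower barrier for the isopropenyl member and gave a figure for the gap between the two.

Energies are given in electronic energy at ωB97M-V/def2-TZVP//B3LYP-D3(BJ)/def2-SVP in the gas phase, unless something else is named, and a barrier is counted from the minimum at the reactant end of the path. On the ranking of the two members, the blind forecast that the isopropenyl member would have the lower barrier does not hold: the barrier in electronic energy above the minimum at the reactant end of the path at ωB97M-V/def2-TZVP//B3LYP-D3(BJ)/def2-SVP in the gas phase for the isopropenyl member, 83.3 kcal/mol, is higher than that for the methyl member, 79.7 kcal/mol. The blind forecast of 1.5 kcal/mol for the gap by which the isopropenyl member would lie below the other, both barriers taken in electronic energy above the minimum at the reactant end of the path at ωB97M-V/def2-TZVP//B3LYP-D3(BJ)/def2-SVP in the gas phase, came out 5.1 kcal/mol too large. In the calculation, the barrier in electronic energy above the minimum at the reactant end of the path at ωB97M-V/def2-TZVP//B3LYP-D3(BJ)/def2-SVP in the gas phase of the isopropenyl member lies 3.6 kcal/mol above that of the methyl member.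

Now the transition states. By bond order is meant the Wiberg bond order in the IAO basis, at B3LYP-D3(BJ)/def2-SVP. The varied group stands on C9. The bonds to ask about are C3-C9 and C9-N2, which meet at that atom, and then C4-N2. At the transition state of the methyl member, C3-C9 is further along than C9-N2, and C3-C9 is further along than C4-N2 at the transition state of the methyl member. At the transition state of the isopropenyl member, C9-N2 is less advanced than C3-C9, and at the transition state of the isopropenyl member, C4-N2 is less advanced than C3-C9. Bond by bond, the two members are about the same in the C9-N2 distance, the C3-C9 distance, the C4-N2 distance, the mean share of their change in bond order that the three forming and breaking bonds have made and the synchronicity, all at the transition state.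

Where on the path does the saddle point lie? The transition state is central in both members.

Where does the step end? The reaction energy in electronic energy between the minima at the two ends of the path at ωB97M-V/def2-TZVP//B3LYP-D3(BJ)/def2-SVP in the gas phase for the methyl member, 30.0 kcal/mol, and that for the isopropenyl member, 30.5 kcal/mol, are about the same.

How far does the barrier hang on the level? The methyl member has a barrier of 75.2 kcal/mol in electronic energy above the minimum at the reactant end of the path at B3LYP-D3(BJ)/def2-SVP in the gas phase for the methyl member. The isopropenyl member comes to a barrier of 78.5 kcal/mol in electronic energy above the minimum at the reactant end of the path at B3LYP-D3(BJ)/def2-SVP in the gas phase for the isopropenyl member.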